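`CC[C:9]#[N+:2][CH2-:1].CNC(=O)[CH:3]=[CH2:7]>>CC[C:9]1=[N:2][CH2:1][CH2:7][C@H:3]1C(=O)NC`

`CC[C:9]#[N+:2][CH2-:1].C[Se][CH:3]=[CH2:7]>>CC[C:9]1=[N:2][CH2:1][CH2:7][C@@H:3]1[Se]C`

The two reactions shown share their class: either one, taken from left to right as drawn, is a 1,3-dipolar cycloaddition of a nitrile ylide to an alkene.

The methylcarbamoyl member and the methylseleno member share one left-hand partner: a nitrile ylide with the methylene end C1, formally negative, bonded to N2, formally positive, and N2 triple-bonded to C9, which carries an ethyl group. The second left-hand partner in each member is a monosubstituted alkene with the double bond C3-C7, in which C7 is a terminal methylene carbon and C3 bears the substituent. On the right-hand side of each member is one molecule, a five-membered ring of C9, N2, C1, C7 and C3 with no formal charges. Two bonds are new there: C9-C3 forms and C1-C7 forms, so the two ends of the ylide are joined to the two alkene carbons. C3-C7 drops to a single bond, and the triple bond at C9 appears as a ring double bond to nitrogen. No connection between atoms is gone. The one group that is changed sits on C3: the methylcarbamoyl group in the methylcarbamoyl member, attached through its carbonyl carbon, and the methylseleno group in the methylseleno member, attached through selenium. C3 is an atom whose bonds change; on both sides the group is bonded directly to C3, and in the ring C3 lies between C9 and C7.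

The four reaction energies are electronic energies, computed for the gas phase; at neither level is a structure relaxed again: reactants and products stand as optimised at B3LYP-D3(BJ)/def2-SVP; lower means more negative or less positive, and a lower member is named only where the two differ by more than 1.0 kcal/mol; either member's reaction energy is a difference between the separate, relaxed molecules of the two sides: right-hand side less left-hand side.

At B3LYP-D3(BJ)/def2-SVP the reaction energy of the methylcarbamoyl member is -71.9 kcal/mol and that of the methylseleno member -74.0 kcal/mol; the two differ by 2.1 kcal/mol, with the methylseleno member the lower.

The methylcarbamoyl member's reaction energy at B3LYP-D3(BJ)/def2-TZVP amounts to -66.7 kcal/mol, the methylseleno member's to -68.7 kcal/mol; the difference comes to 2.0 kcal/mol, and the lower value belongs to the methylseleno member.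

The difference, the methylseleno member's reaction energy less the methylcarbamoyl member's, is itself a reaction energy: that of a formal exchange, the methylseleno member's reaction run forwards and the methylcarbamoyl member's run backwards.

From B3LYP-D3(BJ)/def2-SVP to B3LYP-D3(BJ)/def2-TZVP, +5.2 kcal/mol is the shift of the methylcarbamoyl member's reaction energy and +5.3 kcal/mol that of the methylseleno member's; the difference was -2.1 kcal/mol and becomes -2.0 kcal/mol: a change of 0.1 kcal/mol.

From 315 reactions of this class 328 pairs were formed and counted: the median sizes are 5.0 kcal/mol for the shift of a reaction energy and 0.5 kcal/mol for the change of a difference; in eight pairs out of ten the change stays at 1.1 kcal/mol or less; a lower member can be named at B3LYP-D3(BJ)/def2-SVP in 225 pairs: at B3LYP-D3(BJ)/def2-TZVP the same member is lower in 195, the other in none, and the call is too close in 30; the pairs counted for the class include this pair.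

On a further pair from this class, carry the difference at B3LYP-D3(BJ)/def2-SVP over unchanged; eight times out of ten the difference at B3LYP-D3(BJ)/def2-TZVP lies within 1.1 kcal/mol of that; the lower member stays the lower in 195 of 225 pairs that can be ranked; single reaction energies are shifted at least twice as much, 5.0 kcal/mol against 0.5 kcal/mol in the median; what is measured is the change of level, not the error of either level.

For this pair the rule is off by 0.1 kcal/mol, a miss within the 1.1 kcal/mol that covers eight pairs in ten; at B3LYP-D3(BJ)/def2-SVP as at B3LYP-D3(BJ)/def2-TZVP, the lower reaction energy belongs to the methylseleno member.

How often such an estimate holds was counted on some computed cases of the class; for further cases it may hold less often.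

The reaction energies are better taken from ωB97M-V/def2-TZVP, which on the same geometries gives -78.3 kcal/mol for the methylcarbamoyl member and -79.5 kcal/mol for the methylseleno member.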